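The bonds at issue are two, as the reaction is drawn in `c12[nH]ncc1c(=O)n(/N=C/c1cc(OC)c(cc1)O)c[n:8]2.C[CH2:5][Br:9]>>C(=N\n1c[n+:8]([CH2:5]C)c2c(cn[nH]2)c1=O)/c1ccc(c(c1)OC)O.[Br-:9]`: N8-C5 forms and C5-Br9 breaks. N8 is a ring nitrogen that carries no hydrogen in the substrate, and C5 is the methylene carbon of the bromoethane, bonded to Br9 and to a methyl carbon. In the product N8 bears the ethyl group and a formal positive charge, and Br9 stands apart as bromide. The other ring nitrogens, the carbon-nitrogen double bond, the methoxy group and the phenol hydroxyl appear unchanged on both sides. What happens here is an SN2 attack on an alkyl halide by the ring nitrogen of a pyridine-type ring. What number belongs to this step? How high is its saddle point, in which kind of energy, and counted from where?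

This discussion uses the setting: gas-phase electronic energy, with barriers measured from the separate molecules, save where noted. A neural network potential named OrbMol v2 produced both geometries and energies. In these terms the step has a barrier of 35.8 kcal/mol, in electronic energy, above the separate molecules. The barrier comes from one initial conformer.

The bare electronic energy holds no vibrations. What happens to the figure once they are counted? The treatment of low modes after Grimme gives each vibration an entropy between that of a harmonic oscillator and that of a free rotor, the softer vibrations lying closer to the rotor, while zero-point energy and enthalpy stay harmonic. The barrier counted from the separate molecules rises by 13.1 kcal/mol when free energy (298 K and 1 atm, Grimme's treatment of low modes) takes the place of electronic energy. Quoted in that kind of energy, the step has a barrier of 48.9 kcal/mol, in free energy, above the separated molecules.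

One choice remains open: the place from which the count is made. Two partners offer two such places: the separated molecules, and the pair bound together as one species. Each place gives the same saddle point its own number. Counting from the two partners' complex instead of the isolated molecules adds 5.4 kcal/mol to the electronic barrier. The calculation places the saddle point at a barrier of 41.2 kcal/mol, in electronic energy, above the complex of both partners. Its counterpart is a barrier of 42.3 kcal/mol, in free energy, above the two partners' complex. The potential was fitted to ωB97M-V in def2-TZVPD.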